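Student: How high is the barrier for this step, `[c:9]1([c:12]2c3c(CCS2)c2Cn4c(c5c([C@](CC)(O)C(OC5)=O)cc4-c2n[c:6]3[cH:11][cH:8]1)=O)[O:4][CH2:2][CH:3]=[CH2:10]>>c12c(=O)n3Cc4c5c6[c:6](=[CH:11][C@@H:8]([C:9]([C:12]=6SCC5)=[O:4])[CH2:10][CH:3]=[CH2:2])nc4-c3cc2[C@](CC)(O)C(OC1)=O`, and what do the two changing bonds look like at the saddle point?

Tutor: The forecaster judged that the distant lactone, pyridone and hydroxyl portions should have almost no direct effect. It reasoned that the fused quinoline-type core would matter instead. That forecast came from the structures alone, so let us read them too.

In the reactant, O4 joins C9 to the allyl chain through C2. C9 sits between C8, which carries a hydrogen, and C12, which carries sulfur. C10-C8 forms and C2-O4 breaks. In the product, C8 bears the allyl chain and O4 is a ketone oxygen on C9.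

This is the Claisen rearrangement of an allyl aryl ether.

The forecaster reasoned that bonding at C8 would force a quinoid rearrangement through both fused rings, including the ring containing nitrogen. It expected more aromatic stabilization to be lost than in a simple phenyl ether. That loss should raise the barrier slightly above that of allyl phenyl ether and make the transition state later. The sulfur next to C9 and the oxygen were thought to help only a little.

The forecaster pictured a roughly balanced transition state. It reasoned that bond breaking would run ahead because the ring should resist dearomatization. The forecaster expected C2-O4 to be stretched at the transition state. The forecaster expected C10-C8 to be of similar length and slightly tighter than usual because the transition state would be late. The forecaster concluded with one figure for the barrier and one length for each of these two bonds.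

Now the calculation. Both geometries and energies were taken from a neural network potential named OrbMol v2. Numbers mean gas-phase electronic energy, measured from the minimum at the start of the path.

For this step the calculation arrives at a barrier that comes to 41.1 kcal/mol. The blind guess of 38.5 kcal/mol for the barrier was 2.6 kcal/mol too low. One starting conformer underlies the barrier.

Now the neighbouring bonds. GFN2-xTB yielded the bond orders, of Wiberg's kind. The computation returns O4-C9 with a bond order of 1.47 at the transition state, C9-C8 with a bond order of 1.14 and C9-C12 with a bond order of 1.18. Beside them stand C3-C2 with a bond order of 1.53, C10-C3 with a bond order of 1.40 and C11-C6 with a bond order of 1.44.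

Next comes the carbon-oxygen bond that breaks. The reactant has C2-O4 measuring 1.44 Å in the path's first minimum. The transition state shows C2-O4 with a bond order of 0.27 in the transition state, with C2-O4 at 2.11 Å at the transition state. The guess of 2.25 Å for C2-O4 turned out 0.14 Å too long.

Then the new bond. The product has a C10-C8 separation of 1.56 Å at the path's product end. The transition state shows C10-C8 with a bond order of 0.39 at the saddle, with C10-C8 at 2.08 Å in the transition structure. The guess of 2.30 Å for C10-C8 ended up 0.22 Å too long. The potential imitates ωB97M-V in def2-TZVPD. The energy of the saddle point was lowered by three tenths of a kcal/mol, a correction fitted to DFT on similar steps.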